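`C1CC1[N+:8](=[CH2:1])[O-:3].C/[CH:2]=[N:9]/C`

I start with what is drawn. N8 carries the cyclopropyl ring, the oxygen O3 and the methylene carbon C1. N8 has the formal plus charge and O3 the formal minus charge. In the other molecule, C2 bears a methyl group and a hydrogen, and N9 bears a methyl group. C2 and N9 share the double bond. Now I write the step out: `C1CC1[N+:8](=[CH2:1])[O-:3].C/[CH:2]=[N:9]/C>>C[C@@H:2]1[O:3][N:8](C2CC2)[CH2:1][N:9]1C`.

As drawn, from left to right, this step is a 1,3-dipolar cycloaddition of a nitrone to an imine.

I go through the bonds. C1-N9 forms. O3-C2 forms. That makes two new bonds. C1-N8 drops to a single bond, and N9-C2 drops to a single bond. The product holds a five-membered ring, and I walk round it: C2, O3, N8, C1, N9, then back to C2.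

Now the saddle point. There the reacting atoms form a ring of five atoms, and the shape is exo. The calculation optimised the saddle point and the minima on both sides at B3LYP-D3(BJ)/def2-SVP, in the gas phase. Every other level here is a single point on those structures. So I have three questions. How high is the barrier? What number does each other level give? And what does each level give for the reaction energy?

Barriers are counted from the separated molecules; unless something else is named they are given in electronic energy, in the gas phase, at B3LYP-D3(BJ)/def2-SVP. I begin with the geometry's own level, and the step has a barrier of 7.1 kcal/mol in electronic energy above the separated molecules at B3LYP-D3(BJ)/def2-SVP in the gas phase. Now I keep the basis set of that level, and the step has a barrier of 15.1 kcal/mol in electronic energy above the separated molecules at B3LYP/def2-SVP//B3LYP-D3(BJ)/def2-SVP in the gas phase. I turn to another basis set, and next comes a barrier of 11.9 kcal/mol in electronic energy above the separated molecules at B3LYP-D3(BJ)/def2-TZVP//B3LYP-D3(BJ)/def2-SVP in the gas phase. Then I take the remaining levels one after another. The step has a barrier of 9.9 kcal/mol in electronic energy above the separated molecules at M06-2X/6-311+G(d,p)//B3LYP-D3(BJ)/def2-SVP in the gas phase. Next comes a barrier of 5.7 kcal/mol in electronic energy above the separated molecules at PBE0-D3(BJ)/def2-SVP//B3LYP-D3(BJ)/def2-SVP in the gas phase. The last of them gives a barrier of 8.5 kcal/mol in electronic energy above the separated molecules at ωB97X-D/def2-SVP//B3LYP-D3(BJ)/def2-SVP in the gas phase.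

Now the two ends of the path. I take the levels in the same order. The geometry's own level gives a reaction energy of -21.3 kcal/mol in electronic energy between the separate, relaxed molecules of the two sides at B3LYP-D3(BJ)/def2-SVP in the gas phase. Next comes a reaction energy of -14.8 kcal/mol in electronic energy between the separate, relaxed molecules of the two sides at B3LYP/def2-SVP//B3LYP-D3(BJ)/def2-SVP in the gas phase. Then I note a reaction energy of -14.2 kcal/mol in electronic energy between the separate, relaxed molecules of the two sides at B3LYP-D3(BJ)/def2-TZVP//B3LYP-D3(BJ)/def2-SVP in the gas phase. The step also has a reaction energy of -25.7 kcal/mol in electronic energy between the separate, relaxed molecules of the two sides at M06-2X/6-311+G(d,p)//B3LYP-D3(BJ)/def2-SVP in the gas phase. I write down a reaction energy of -28.5 kcal/mol in electronic energy between the separate, relaxed molecules of the two sides at PBE0-D3(BJ)/def2-SVP//B3LYP-D3(BJ)/def2-SVP in the gas phase. The last entry is a reaction energy of -28.5 kcal/mol in electronic energy between the separate, relaxed molecules of the two sides at ωB97X-D/def2-SVP//B3LYP-D3(BJ)/def2-SVP in the gas phase.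

One question remains. How far does each barrier lie from the one at the geometry's own level? I keep the order of levels. I begin with the same basis set: going from B3LYP-D3(BJ)/def2-SVP to B3LYP/def2-SVP//B3LYP-D3(BJ)/def2-SVP, in electronic energy in the gas phase, raises the barrier, counted from the separated molecules, by 8.0 kcal/mol. For the other basis set, going from B3LYP-D3(BJ)/def2-SVP to B3LYP-D3(BJ)/def2-TZVP//B3LYP-D3(BJ)/def2-SVP, in electronic energy in the gas phase, raises the barrier, counted from the separated molecules, by 4.8 kcal/mol. I move on to the next level, and going from B3LYP-D3(BJ)/def2-SVP to M06-2X/6-311+G(d,p)//B3LYP-D3(BJ)/def2-SVP, in electronic energy in the gas phase, raises the barrier, counted from the separated molecules, by 2.8 kcal/mol. Then comes the one after it: going from B3LYP-D3(BJ)/def2-SVP to PBE0-D3(BJ)/def2-SVP//B3LYP-D3(BJ)/def2-SVP, in electronic energy in the gas phase, lowers the barrier, counted from the separated molecules, by 1.4 kcal/mol. I finish the round with the remaining level: going from B3LYP-D3(BJ)/def2-SVP to ωB97X-D/def2-SVP//B3LYP-D3(BJ)/def2-SVP, in electronic energy in the gas phase, raises the barrier, counted from the separated molecules, by 1.4 kcal/mol.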